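`C=[C:4]=[C:5](N)[CH:1](O)[CH:3]=O`

Let us draw the ring in which the bonds change: C1, C3, C4 and C5, four reacting atoms closed into a ring at the saddle point. We start from `C=[C:4]=[C:5](N)[CH:1](O)[CH:3]=O`. C1 carries the hydroxyl group and the formyl carbon C3; C5 carries the amino group and is joined to C4, the central carbon of the allene unit. The formyl group leaves C1 and arrives at C4. Written out bond by bond: C1-C3 breaks. C4-C3 forms. C5-C1 rises to a double bond. C5-C4 drops to a single bond. What remains is `C=[C:4]([CH:3]=O)/[C:5](N)=[CH:1]\O`, with the aldehyde on C4 and the hydroxyl group on a carbon-carbon double bond.

The saddle point and the minima on both sides of it are optimised at B3LYP-D3(BJ)/def2-SVP, and every other level we write on the board is a single point on those geometries. Two questions stand open. How high is the climb to this four-atom ring of reacting atoms? And how much does the number depend on the level we quote it at?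

Before any energy goes on the board, our convention: what follows is electronic energy at B3LYP-D3(BJ)/def2-SVP in the gas phase wherever nothing else is named, with each barrier counted from the minimum at the reactant end of the path.

For the climb, on the geometries optimised at B3LYP-D3(BJ)/def2-SVP, the saddle point's and those of the minima on both sides, the barrier in electronic energy above the minimum at the reactant end of the path in the gas phase comes to 45.5 kcal/mol at B3LYP-D3(BJ)/def2-SVP, 45.8 kcal/mol at B3LYP/def2-SVP and 46.8 kcal/mol at ωB97M-V/def2-TZVP.

Now the other end of the path. To start, we get a reaction energy in electronic energy between the minima at the two ends of the path at B3LYP-D3(BJ)/def2-SVP in the gas phase that comes to -17.0 kcal/mol. Next on the board comes a reaction energy in electronic energy between the minima at the two ends of the path at B3LYP/def2-SVP//B3LYP-D3(BJ)/def2-SVP in the gas phase that comes to -16.2 kcal/mol. Our third entry is a reaction energy in electronic energy between the minima at the two ends of the path at ωB97M-V/def2-TZVP//B3LYP-D3(BJ)/def2-SVP in the gas phase that comes to -13.8 kcal/mol.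

Finally we set the barriers against the geometry's own level, in the same order. To begin, in electronic energy in the gas phase, the change from B3LYP-D3(BJ)/def2-SVP to B3LYP/def2-SVP//B3LYP-D3(BJ)/def2-SVP moves the barrier, counted from the minimum at the reactant end of the path, by 0.2 kcal/mol, which counts as about the same. Then, in electronic energy in the gas phase, the change from B3LYP-D3(BJ)/def2-SVP to ωB97M-V/def2-TZVP//B3LYP-D3(BJ)/def2-SVP raises the barrier, counted from the minimum at the reactant end of the path, by 1.3 kcal/mol.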